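Bonds to make and break, by label, in `C[C:8](O)=[O:7].C[C:2](C)=[CH2:9]>>C[C@@:8]1(O)[O:7][CH2:9][C:2]1(C)C`: C8-C2 and O7-C9 form, while C2-C9 and C8-O7 each drop to a single bond. Neither of those two comes apart.

A carbon-carbon bond forms, a carbon-oxygen bond forms, a carbon-carbon double bond becomes a single bond and a carbon-oxygen double bond becomes a single bond: this pattern the step shares with the other members of its class, steps that start from two molecules, all from a public data set, all recomputed alike. Membership goes by the changing bonds and by which of them share an atom, not by what else the molecules bear; the largest member has 10 non-hydrogen atoms.

Notes on the partners. One is acetic acid: C8 is its carbonyl carbon, double-bonded to O7, and it also carries a methyl group and a hydroxyl group. O7 has no other neighbour. The other partner is isobutene: C2 is its substituted alkene carbon and carries two methyl groups, and C9 is the methylene end, with two hydrogens.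

The pairing runs crosswise: the carbonyl carbon C8 joins the substituted alkene carbon C2, and the carbonyl oxygen O7 joins the methylene end C9. At the saddle point the reacting atoms C8, O7, C9 and C2 form a ring of four atoms.

The product is a four-membered ring holding one oxygen, closed by the new bonds. C8 now bears a methyl group, a hydroxyl group, O7 and C2, all through single bonds, and is a stereocentre as drawn. C2 bears two methyl groups, C8 and C9, and O7 is now an ether oxygen linking C8 and C9.

Both barriers are electronic energies in the gas phase, counted from the separated molecules, on geometries from B3LYP-D3(BJ)/def2-SVP. From M06-2X/def2-TZVP to ωB97M-V/def2-TZVP this step's barrier goes from 66.3 kcal/mol to 65.3 kcal/mol: by -1.0 kcal/mol. The class's own record, 193 steps computed alike: a median move of -1.5 kcal/mol, eight of ten from -2.3 kcal/mol to -0.9 kcal/mol: this step lies inside that span. To estimate the barrier at ωB97M-V/def2-TZVP of a next step computed alike, take its barrier at M06-2X/def2-TZVP, add the median of the class and keep 0.8 kcal/mol as allowance; eight of ten or more of the counted steps lay inside. Taken as it is, this step's barrier at M06-2X/def2-TZVP misses the one at ωB97M-V/def2-TZVP by 1.0 kcal/mol; the sum with the median, 64.8 kcal/mol, is 0.5 kcal/mol off, within the allowance. This step is itself among the 193 steps counted.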